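`C[C:3](/[CH:1]=[N:4]/c1ccc([N+](=O)[O-])cc1)=[N+:9]=[N-:8]`

One bond has to be made, N4-N8, and every link between atoms in the reactant stays in the product: `C[C:3](/[CH:1]=[N:4]/c1ccc([N+](=O)[O-])cc1)=[N+:9]=[N-:8]>>C[c:3]1[cH:1][n:4](-c2ccc([N+](=O)[O-])cc2)[n:8][n:9]1`.

As drawn, from left to right, this step is a ring closure of an alpha-diazoimine to a 1,2,3-triazole.

What is the reactant? It is an open chain of five atoms, N4, C1, C3, N9 and N8, with groups on it. C3 carries a methyl group and the diazo group, in which N9 is bonded to C3 and N8 stands at the free end. As drawn, N9 bears a formal positive charge and N8 a formal negative one. C3 is also bonded to C1, which bears one hydrogen and is double-bonded to N4, the imine nitrogen. N4 carries a para-nitrophenyl group.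

Which atoms are joined? N8 and N4 are the two ends of the chain, so N4-N8 closes a five-membered ring.

How do the other bonds of the chain change in the drawing? With the triazole written in alternating single and double bonds, C1-C3 rises to a double bond, and N4-C1 and C3-N9 each drop to a single bond.

What does each atom of the new ring bear? N4 now has three single bonds, to C1, to N8 and to the para-nitrophenyl group. C1 keeps its hydrogen and C3 its methyl group. N8 and N9 stand in the ring as two bare nitrogens, their formal charges gone.

In this class one molecule passes through the saddle point; level, geometries and harmonic frequencies: B3LYP-D3(BJ)/def2-SVP, gas phase; both barriers count from the minimum at the reactant end of the path. At absolute zero the vibrations still hold energy, the zero-point energy; its change up to the saddle point corrects the electronic barrier. This step's barrier: 6.9 kcal/mol in electronic energy, 6.7 kcal/mol with zero-point energy; the correction is -0.2 kcal/mol. Counted over 38 of the class's steps, the correction has a median of -0.2 kcal/mol; the middle four fifths reach from -0.3 kcal/mol to -0.1 kcal/mol; the step told here lies inside that range. To estimate a further step of this class, take 0.2 kcal/mol off its electronic barrier and expect to be within 0.1 kcal/mol, as for at least four in five counted steps. Checked on this step itself: 6.7 kcal/mol from the rule, 6.7 kcal/mol from the calculation, a distance of 0.0 kcal/mol, inside the margin.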